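Bonds to make and break, read by label off `[H]/N=C([N:2]=C)/[CH:1]=[CH:9]/C>>[H]/N=C1\[N+:2](=C)[C@H:9](C)[CH-:1]1`: C9-N2 and C1-C9. What changes in this step is this: a carbon-nitrogen bond forms and a carbon-carbon double bond becomes a single bond; the class of this step holds steps that start from one molecule, taken from a public data set and computed anew, that share one pattern of such changes with it. Membership goes by the changing bonds and by which of them share an atom, not by what else the molecule bears; the largest member has 10 non-hydrogen atoms.

The reactant is an open chain with no ring and no formal charge. Its hub is one unlabelled carbon with three neighbours: a doubly bonded nitrogen carrying one hydrogen, then N2, then C1. N2 is singly bonded to the hub and doubly bonded to a methylene end. C1 bears one hydrogen and is double-bonded to C9, and C9 bears one hydrogen and a methyl group. N2 and C9 start out unbonded, three bonds apart along the path through the hub and C1.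

C9-N2 forms, and C1-C9 drops to a single bond. The new bond closes a four-membered ring of N2, C9, C1 and the hub carbon. N2 now bears a formal positive charge. C1, still with its one hydrogen, bears a formal negative charge. C9 has four single bonds, to N2, C1, its methyl group and its hydrogen, and is a stereocentre as drawn.

On geometries from B3LYP-D3(BJ)/def2-SVP throughout: electronic energies in the gas phase, with barriers from the minimum at the reactant end of the path. From B3LYP-D3(BJ)/def2-SVP to ωB97M-V/def2-TZVP this step's barrier goes from 55.8 kcal/mol to 59.4 kcal/mol: by +3.6 kcal/mol. Among the 96 steps of its class computed alike the median move is -0.5 kcal/mol; between -3.4 kcal/mol and +2.8 kcal/mol lie eight of ten: this step lies over the upper end of that span. In the median the class hardly moves, by -0.5 kcal/mol: what matters is the allowance; what carries over to a next step computed alike is the barrier at B3LYP-D3(BJ)/def2-SVP plus the class's median, with an allowance of 3.3 kcal/mol, as an estimate of the barrier at ωB97M-V/def2-TZVP: in the class itself that held for eight of ten or more of the steps. This step's own two misses: 3.6 kcal/mol with nothing added, 4.1 kcal/mol with the median added (55.3 kcal/mol against 59.4 kcal/mol); the second is outside the allowance; here the barrier at B3LYP-D3(BJ)/def2-SVP taken as it is lies nearer than the sum. The 96 steps counted include this step.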